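`c1cc[c:9]([O:4]/[CH:8]=[N:5]/C2CCC2)cc1`

Which groups sit at the reacting atoms? On the left, O4 carries a phenyl ring through its carbon C9, and N5 carries a cyclobutyl ring. C8 stands between O4 and N5 and bears one hydrogen. The five other carbons of the phenyl ring each bear a hydrogen, and the four-membered ring is joined to N5 through a carbon that also bears one hydrogen. The reaction as drawn is `c1cc[c:9]([O:4]/[CH:8]=[N:5]/C2CCC2)cc1>>c1cc[c:9]([N:5](C2CCC2)[CH:8]=[O:4])cc1`. The step drawn here, read from left to right, is a Chapman rearrangement.

What is each molecule? The reactant is an imidate: C8 is single-bonded to O4 and double-bonded to N5, and N5 has two neighbours. The product is a formamide: C8 is double-bonded to O4 and single-bonded to N5, and N5 has three carbon neighbours, namely C8, C9 and the cyclobutyl carbon.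

Which bonds change, and between which atoms? C9-N5 forms and C9-O4 breaks. O4-C8 rises to a double bond, and C8-N5 drops to a single bond.

Barriers are heights above the reactant at its lowest located minimum; every barrier here is an electronic energy at B3LYP-D3(BJ)/def2-SVP; a solvent model enters by single points alone, on the geometries optimised in the gas phase. This step's barrier stands at 44.9 kcal/mol in the gas phase and at 42.3 kcal/mol in a conductor-like polarizable continuum model of acetonitrile; that makes a shift of -2.6 kcal/mol. With 151 steps of this class counted, the same change of medium shifts the barrier by -2.1 kcal/mol in the median, and by -3.5 kcal/mol to -1.1 kcal/mol in eight of ten; this step, itself counted, lies within that span. When a further step of the class is taken up, the barrier in the conductor-like model of acetonitrile is estimated as the one in the gas phase less 2.1 kcal/mol; that estimate has a margin of 1.4 kcal/mol, the span's greatest distance from the median; the margin takes up the spread of the shift: how near a continuum model comes to a real solvent is another matter; more than half of the median shift is margin here (1.4 kcal/mol of 2.1 kcal/mol): the direction carries to a further step, the size much less so. With this step's own numbers the rule reads 44.9 kcal/mol less 2.1 kcal/mol, or 42.8 kcal/mol; computed in the conductor-like model of acetonitrile, the barrier is 42.3 kcal/mol; the gap, 0.5 kcal/mol, lies inside the margin; the barrier in the gas phase, left as it is, lies 2.6 kcal/mol from the value computed in the conductor-like model of acetonitrile.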